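`C[C@@H:4]1[O:2][C:8](=O)[CH2:1][CH:7]=[C:6]1Oc1ccccc1`

A methyl group sits on C4, which is also bonded to the ring oxygen O2. A phenoxy group sits on the neighbouring carbon C6, and C6 is doubly bonded to C7. C8 carries the carbonyl oxygen and stands between O2 and the methylene carbon C1. The step is drawn as `C[C@@H:4]1[O:2][C:8](=O)[CH2:1][CH:7]=[C:6]1Oc1ccccc1>>C/[CH:4]=[C:6](\Oc1ccccc1)[CH:7]=[CH2:1].O=[C:8]=[O:2]`. As drawn, from left to right, this step is a retro-hetero-Diels-Alder loss of carbon dioxide from a 3,6-dihydro-2-pyranone to a diene. C1-C8 and C4-O2 break. O2-C8 rises to a double bond, C7-C6 drops to a single bond, and C1-C7 and C6-C4 each rise to a double bond.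

The forecaster reasoned that positive character would build on C4, C6 and C7 as C4-O2 stretched. The forecaster mistakenly held that the lone pair of the phenoxy oxygen should stabilize that charge, but an allyl cation carries its charge on its ends, here C4 and C7, and a group on the middle carbon, C6, cannot share it by resonance. The methyl group on C4 was expected to help as well. The forecaster argued that the plain C1-C8 bond to the carbonyl carbon would break with less assistance. The cost of that bond should set the barrier, with the phenoxy group, on the mistaken premise about its lone pair, lowering it a little. The forecaster reasoned that the two broken bonds and the lost ring would be repaid by new pi bonds, by the cumulated bonds of carbon dioxide and by the conjugation of the diene with the aryloxy group. The step should then run downhill in electronic energy.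

Unless something else is named, an energy here is an electronic energy at ωB97M-V/def2-TZVP on geometries from B3LYP-D3(BJ)/def2-SVP in the gas phase, and a barrier is counted from the reactant at its lowest located minimum. The calculation gives a 42.7 kcal/mol barrier in electronic energy above the reactant at its lowest located minimum at ωB97M-V/def2-TZVP//B3LYP-D3(BJ)/def2-SVP in the gas phase. The blind forecast of 37.0 kcal/mol for the barrier in electronic energy above the reactant at its lowest located minimum at ωB97M-V/def2-TZVP//B3LYP-D3(BJ)/def2-SVP in the gas phase lies 5.7 kcal/mol under the calculated value.

A barrier depends on its zero. The reactant at its lowest located minimum has served so far, and the path has a minimum of its own at the reactant end. That second zero gives a 40.4 kcal/mol barrier in electronic energy above the minimum at the reactant end of the path at ωB97M-V/def2-TZVP//B3LYP-D3(BJ)/def2-SVP in the gas phase.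

The next variable is the level of theory, on unchanged geometries. With the saddle point and the minima on both sides kept as optimised at B3LYP-D3(BJ)/def2-SVP, the barrier in electronic energy above the reactant at its lowest located minimum in the gas phase comes to 35.8 kcal/mol at B3LYP-D3(BJ)/def2-SVP, 42.9 kcal/mol at M06-2X/6-311+G(d,p), 39.3 kcal/mol at PBE0-D3(BJ)/def2-TZVP and 42.7 kcal/mol at ωB97M-V/def2-TZVP. Two of these levels can be set against the level of the geometries. In electronic energy in the gas phase, the change from B3LYP-D3(BJ)/def2-SVP to M06-2X/6-311+G(d,p)//B3LYP-D3(BJ)/def2-SVP raises the barrier, counted from the reactant at its lowest located minimum, by 7.1 kcal/mol. In electronic energy in the gas phase, the change from B3LYP-D3(BJ)/def2-SVP to PBE0-D3(BJ)/def2-TZVP//B3LYP-D3(BJ)/def2-SVP raises the barrier, counted from the reactant at its lowest located minimum, by 3.5 kcal/mol.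

The medium comes last, with two continuum models for each of two solvents. Going from the gas phase to a conductor-like polarizable continuum model of acetonitrile at B3LYP-D3(BJ)/def2-SVP, in electronic energy, lowers the barrier, counted from the reactant at its lowest located minimum, by 2.6 kcal/mol, and going from the gas phase to the SMD (solvation model based on density) continuum model of acetonitrile at B3LYP-D3(BJ)/def2-SVP, in electronic energy, lowers the barrier, counted from the reactant at its lowest located minimum, by 2.2 kcal/mol. The second solvent comes next. Going from the gas phase to a conductor-like polarizable continuum model of toluene at B3LYP-D3(BJ)/def2-SVP, in electronic energy, lowers the barrier, counted from the reactant at its lowest located minimum, by 1.3 kcal/mol, and going from the gas phase to the SMD (solvation model based on density) continuum model of toluene at B3LYP-D3(BJ)/def2-SVP, in electronic energy, moves the barrier, counted from the reactant at its lowest located minimum, by 0.7 kcal/mol, which counts as about the same.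

The step leads to the diene and carbon dioxide. The path has a reaction energy of -2.1 kcal/mol in electronic energy between the minima at the two ends of the path at ωB97M-V/def2-TZVP//B3LYP-D3(BJ)/def2-SVP in the gas phase. It also shows a reaction energy of -3.5 kcal/mol in electronic energy between the minima at the two ends of the path at B3LYP-D3(BJ)/def2-SVP in the gas phase. The products stand at a reaction energy of 2.3 kcal/mol in electronic energy between the separate, relaxed molecules of the two sides at ωB97M-V/def2-TZVP//B3LYP-D3(BJ)/def2-SVP in the gas phase. The blind forecast of -8.0 kcal/mol for the reaction energy in electronic energy between the separate, relaxed molecules of the two sides at ωB97M-V/def2-TZVP//B3LYP-D3(BJ)/def2-SVP in the gas phase lies 10.3 kcal/mol under the calculated value.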